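Start with the drawing: `O=[C:8]=[CH2:2].COC[C:6]#[CH:1]>>COC[C:6]1=[CH:1][C:8](=O)[CH2:2]1`. The ketene `[CH2:2]=[C:8]=O` brings its methylene end C2 and its carbonyl carbon C8. The alkyne is terminal: C1 carries a hydrogen and C6 carries the group that varies. That group is methoxymethyl in `[CH:1]#[C:6]COC` and trimethylsilyl in `[CH:1]#[C:6][Si](C)(C)C`. In the methoxymethyl member a methylene carbon stands between C6 and the oxygen, and in the trimethylsilyl member silicon is bonded directly to C6. C2-C6 forms and C8-C1 forms. The varied group therefore sits on an atom that gains a bond. The product `COCC1=CC(=O)C1` has a ring of four atoms.

The forecaster pictured electron density flowing from the alkyne toward C8 and positive character collecting on C6. It reasoned that the trimethylsilyl group would push density into the alkyne and make it a better nucleophile. The forecaster argued that the methoxymethyl oxygen would pull density out of the alkyne and make positive character at C6 less welcome. The forecaster assumed that charge buildup would be limited, and it expected both effects to stay small. It expected the trimethylsilyl member to have the lower barrier and guessed a figure for the gap.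

Barriers are counted from the separated molecules; unless something else is named they are given in electronic energy, in the gas phase, at ωB97M-V/def2-TZVP//B3LYP-D3(BJ)/def2-SVP. The blind forecast that the trimethylsilyl member would have the lower barrier holds: the barrier in electronic energy above the separated molecules at ωB97M-V/def2-TZVP//B3LYP-D3(BJ)/def2-SVP in the gas phase for the trimethylsilyl member, 28.1 kcal/mol, is lower than that for the methoxymethyl member, 29.3 kcal/mol. Across the pair, the barrier in electronic energy above the separated molecules at ωB97M-V/def2-TZVP//B3LYP-D3(BJ)/def2-SVP in the gas phase of the trimethylsilyl member lies 1.2 kcal/mol below that of the methoxymethyl member. On the size of that gap, the blind forecast of 2.0 kcal/mol for the gap by which the trimethylsilyl member would lie below the other, both barriers taken in electronic energy above the separated molecules at ωB97M-V/def2-TZVP//B3LYP-D3(BJ)/def2-SVP in the gas phase, came out 0.8 kcal/mol too large, which counts as a hit.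

Now the transition states. By bond order is meant the Wiberg bond order in the IAO basis, by charge the IAO charge, at B3LYP-D3(BJ)/def2-SVP. The group stands on C6. The bond at that atom is the place to start. C2-C6 at the transition state of the trimethylsilyl member, 2.58 Å, is longer than that bond at the transition state of the methoxymethyl member, 2.54 Å. Elsewhere in the ring being built, the two members are about the same in the C8-C1 distance, the charge on C2, the charge on C8 and the charge on C1, all at the transition state. On C6 itself, the charge on C6 at the transition state of the trimethylsilyl member, -0.19 e, is more negative than that at the transition state of the methoxymethyl member, 0.08 e. Taking each member by itself, C8-C1 is further along than C2-C6 at the transition state of the methoxymethyl member, and C8-C1 is further along than C2-C6 at the transition state of the trimethylsilyl member. Along the path, the transition state is central in both members.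

At the product end of the step, the reaction energy in electronic energy between the separate, relaxed molecules of the two sides at ωB97M-V/def2-TZVP//B3LYP-D3(BJ)/def2-SVP in the gas phase for the trimethylsilyl member, -30.3 kcal/mol, is higher than that for the methoxymethyl member, -39.9 kcal/mol. Finally, back on the geometry's own level, the barrier in electronic energy above the separated molecules at B3LYP-D3(BJ)/def2-SVP in the gas phase for the trimethylsilyl member, 20.3 kcal/mol, is lower than that for the methoxymethyl member, 22.1 kcal/mol.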